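For the step `O=[S@@:4](C(F)(F)F)[O:3][CH2:8][CH:2]=[CH2:6]>>O=[S@:4](C(F)(F)F)([CH2:6][CH:2]=[CH2:8])=[O:3]`, how far and which way is the barrier corrected, and what margin belongs on a further step of the class? The ring in which the bonds change holds five reacting atoms at the saddle point: S4, O3, C8, C2 and C6. The step drawn here, read from left to right, is a [2,3] rearrangement of an allyl sulfinate to an allyl sulfone. In the reactant, S4 carries a doubly bonded oxygen, the trifluoromethyl group and a single bond to O3. O3 links S4 to the methylene carbon C8, C8 is bonded to the methine carbon C2, and C2 is joined by a double bond to the methylene end C6. The C8-O3 bond breaks and the C6-S4 bond forms. C6-C2 drops to a single bond, while C2-C8 and O3-S4 each rise to a double bond. What is new in the product is a carbon-sulfur bond at S4, which now bears two doubly bonded oxygens, and a double bond that ends in the methylene carbon C8. Measured from the reactant at its lowest located minimum, the two barriers share one level, B3LYP-D3(BJ)/def2-SVP in the gas phase, which also gave geometries and harmonic frequencies; in this class one molecule passes through the saddle point. No vibration is ever at rest; what all of them keep at absolute zero is the zero-point energy, and its change enters the barrier. This step's barrier is 35.8 kcal/mol in electronic energy and 34.6 kcal/mol with zero-point energy: a correction of -1.2 kcal/mol. The class is counted over 48 steps: their median correction is -1.1 kcal/mol, and four in five of them fall between -1.4 kcal/mol and -0.9 kcal/mol; the step told here lies inside that range. An estimate for a further step of the class: its electronic barrier with 1.1 kcal/mol taken off, give or take 0.3 kcal/mol; at least four counted steps in five bear that out. 35.8 kcal/mol less 1.1 kcal/mol leaves 34.7 kcal/mol; computed: 34.6 kcal/mol; the gap, 0.1 kcal/mol, lies inside the margin.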